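The bonds that have to be made and broken carry their atom labels in the reaction as drawn: `C=CC[N+:2](=[CH2:4])[O-:7].COC(=O)O[CH:3]=[CH2:8]>>C=CC[N:2]1[CH2:4][CH2:8][C@H:3](OC(=O)OC)[O:7]1`. The step drawn here, read from left to right, is a 1,3-dipolar cycloaddition of a nitrone to an alkene.

Two bonds form. C4-C8 forms between the methylene carbon of the nitrone and the terminal carbon of the alkene, and O7-C3 forms between the nitrone oxygen and the inner carbon of the alkene. No bond is drawn as breaking outright: C4-N2 drops to a single bond, and C8-C3 drops to a single bond.

In the nitrone, N2 bears a formal positive charge and O7 a formal negative charge. C4 carries two hydrogens and no substituent. The remaining group on N2 is an allyl group, and its carbon-carbon double bond stands unchanged on both sides of the arrow.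

The alkene is a vinyl carbonate. C8 is a methylene end with two hydrogens. C3 carries one hydrogen and an oxygen that links it to the carbonyl carbon of a methyl carbonate group, and this group also stands unchanged. As drawn, C4 joins the end that carries hydrogens alone, and O7 joins the end that carries the carbonate oxygen. At the saddle point the reacting atoms form a ring of five atoms, and the transition state is exo.

The product contains a new five-membered ring of N2, C4, C8, C3 and O7, and both formal charges are gone. C3 is drawn as a stereocentre and now bears two oxygens, O7 and the carbonate oxygen, along with its hydrogen.

The geometries come from B3LYP-D3(BJ)/def2-SVP; the barriers, electronic energies in the gas phase, count from the separated molecules. 14.1 kcal/mol at B3LYP/def2-SVP, 5.6 kcal/mol at B3LYP-D3(BJ)/def2-SVP: this step's barrier moves by -8.5 kcal/mol between the two. The class's own record, 299 steps computed alike: a median move of -8.6 kcal/mol, eight of ten from -10.1 kcal/mol to -7.3 kcal/mol: this step lies inside that span. What to allow for on a next step of this class computed alike: 1.5 kcal/mol around the barrier at B3LYP/def2-SVP with the class's median added, as in eight of ten or more of these steps. For this step the sum is 5.5 kcal/mol and the barrier at B3LYP-D3(BJ)/def2-SVP 5.6 kcal/mol: 0.1 kcal/mol apart, within the allowance.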